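The four-carbon chain of `N#C/[CH:6]=[CH:8]/[CH:1]=[CH2:2]` carries a cyano group on C6 and ends in a bare methylene at C2, with C8 and C1 between them. The triple bond of `O=C[C:9]#[C:7]c1ccccc1` joins C9, which bears the aldehyde group, to C7, which bears the phenyl group. The reaction as drawn is `N#C/[CH:6]=[CH:8]/[CH:1]=[CH2:2].O=C[C:9]#[C:7]c1ccccc1>>N#C[C@H:6]1[CH:8]=[CH:1][CH2:2][C:9](C=O)=[C:7]1c1ccccc1`. Bonds C2-C9 and C6-C7 form. C1-C8 rises to a double bond, C2-C1 and C8-C6 drop to single bonds, and C9-C7 drops to a double bond. The product `N#C[C@H:6]1[CH:8]=[CH:1][CH2:2][C:9](C=O)=[C:7]1c1ccccc1` is a six-membered ring. On that ring the cyano group on C6 stands next to the phenyl group on C7, and the aldehyde group sits on C9.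

As drawn, from left to right, this step is a Diels-Alder reaction with an alkyne as the dienophile.

Turning an acyl group about its bond to the alkyne carbon can give more than one saddle point, and only one of them is given here, so its barrier is not shown to be the lowest; a check of eight reactions of amide, aldehyde, trifluoromethyl ketone and diester alkynes (b3lyp-d3bj with def2-svp, up to five starts each) found two to four, the two lowest about the same in height on six, close on two.

The forecaster reasoned that the cyano group would drain the diene of electron density and that the aldehyde would drain the alkyne. It judged that the electronic pairing would be poor. The forecaster also mistook C2 for the more nucleophilic end of the diene, though the cyano group makes it the electrophilic end, and argued that joining it to C9 would pass over the more electrophilic C7. The forecaster expected this supposed mismatch to raise the barrier. For the overall energy, the forecaster reasoned that two pi bonds would be converted into two new single bonds. It expected the triple bond to give back extra energy on becoming a double bond. Lost conjugation of the cyano group with the diene, and of the alkyne with its neighbours, should offset part of this.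

What follows is electronic energy at ωB97M-V/def2-TZVP on geometries from B3LYP-D3(BJ)/def2-SVP in the gas phase, with each barrier counted from the separated molecules, wherever nothing else is named. The calculation gives a barrier of 20.2 kcal/mol in electronic energy above the separated molecules at ωB97M-V/def2-TZVP//B3LYP-D3(BJ)/def2-SVP in the gas phase. As for the height of the climb, the blind forecast of 28.0 kcal/mol for the barrier in electronic energy above the separated molecules at ωB97M-V/def2-TZVP//B3LYP-D3(BJ)/def2-SVP in the gas phase turned out 7.8 kcal/mol too high.

One step on comes a barrier of 21.2 kcal/mol in electronic energy with zero-point energy above the separated molecules at ωB97M-V/def2-TZVP//B3LYP-D3(BJ)/def2-SVP in the gas phase. The next entry is a barrier of 20.7 kcal/mol in enthalpy above the separated molecules at ωB97M-V/def2-TZVP//B3LYP-D3(BJ)/def2-SVP in the gas phase. At B3LYP-D3(BJ)/def2-SVP in the gas phase, enthalpy in place of electronic energy moves the barrier, counted from the separated molecules, by 0.5 kcal/mol: the two values count as about the same. Free energy comes next, with a barrier of 34.0 kcal/mol in free energy (harmonic, 1 atm) above the separated molecules at ωB97M-V/def2-TZVP//B3LYP-D3(BJ)/def2-SVP in the gas phase. At B3LYP-D3(BJ)/def2-SVP in the gas phase, free energy (harmonic, 1 atm) in place of electronic energy raises the barrier, counted from the separated molecules, by 13.8 kcal/mol.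

The treatment of low modes after Grimme gives each vibration an entropy between that of a harmonic oscillator and that of a free rotor, closer to the rotor the softer the vibration, and it leaves zero-point energy and enthalpy harmonic. With that treatment the saddle point stands at a barrier of 35.1 kcal/mol in free energy (low modes after Grimme, 1 atm) above the separated molecules at ωB97M-V/def2-TZVP//B3LYP-D3(BJ)/def2-SVP in the gas phase. At B3LYP-D3(BJ)/def2-SVP in the gas phase, free energy (low modes after Grimme, 1 atm) in place of electronic energy raises the barrier, counted from the separated molecules, by 14.9 kcal/mol. The standard state is the remaining choice, and it brings a barrier of 32.1 kcal/mol in free energy (harmonic, 1 M) above the separated molecules at ωB97M-V/def2-TZVP//B3LYP-D3(BJ)/def2-SVP in the gas phase. Under low modes after Grimme the same choice brings a barrier of 33.2 kcal/mol in free energy (low modes after Grimme, 1 M) above the separated molecules at ωB97M-V/def2-TZVP//B3LYP-D3(BJ)/def2-SVP in the gas phase.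

So far every count began at the separated molecules. The two partners also form a complex, and the count from there gives a barrier of 23.1 kcal/mol in electronic energy above the complex of the two partners at ωB97M-V/def2-TZVP//B3LYP-D3(BJ)/def2-SVP in the gas phase. On that zero, free energy with low modes after Grimme comes to a barrier of 25.4 kcal/mol in free energy (low modes after Grimme, 1 atm) above the complex of the two partners at ωB97M-V/def2-TZVP//B3LYP-D3(BJ)/def2-SVP in the gas phase. Counted from the complex of the two partners the barrier in electronic energy at B3LYP-D3(BJ)/def2-SVP in the gas phase is 4.5 kcal/mol higher than counted from the separated molecules. The depth of the complex is no sharp number here: in a double-zeta basis close partners borrow each other's basis functions, and that lowers both the complex and the transition state by a few kcal/mol against the separated molecules.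

The step ends with a -57.3 kcal/mol reaction energy in electronic energy between the minima at the two ends of the path at ωB97M-V/def2-TZVP//B3LYP-D3(BJ)/def2-SVP in the gas phase. The same path shows a -54.2 kcal/mol reaction energy in electronic energy between the minima at the two ends of the path at B3LYP-D3(BJ)/def2-SVP in the gas phase. The step also has a -60.2 kcal/mol reaction energy in electronic energy between the separate, relaxed molecules of the two sides at ωB97M-V/def2-TZVP//B3LYP-D3(BJ)/def2-SVP in the gas phase. Regarding the overall balance, the blind forecast of -43.0 kcal/mol for the reaction energy in electronic energy between the separate, relaxed molecules of the two sides at ωB97M-V/def2-TZVP//B3LYP-D3(BJ)/def2-SVP in the gas phase turned out 17.2 kcal/mol too high.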